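The bonds to account for are read off the drawing, `C[N+:1](=[CH2:9])[CH-:5][C:10](F)=[C:3](C)[CH3:2]>>C[N:1]([CH3:9])/[CH:5]=[C:10](/F)[C:3](C)=[CH2:2]`: H2-C9 forms and H2-C2 breaks. The step drawn here, read from left to right, is a [1,6] shift of hydrogen from a methyl group, cis to the dipole on the far carbon of the vinyl group, to the methylene end of a vinyl azomethine ylide, giving an N-methyl-1-aminodiene. What else does the drawing commit us to? N1 carries a methyl group and is doubly bonded to C9, the methylene end. C5 bears the formal negative charge, next to the positively charged N1. C10 carries the fluorine, and C3 carries a methyl group besides C2, the methyl carbon that gives up H2. On the product side, N1-C9 drops to a single bond, C10-C5 rises to a double bond, C3-C10 drops to a single bond and C2-C3 rises to a double bond.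

The drawing leaves open how H2 travels between the two carbons. Where does it stand at the saddle point? The optimised structure has lengths of 1.49 Å for H2-C9 and 1.30 Å for H2-C2 at the transition state. Those two distances need their reference points: the calculation has H2-C2 at 1.11 Å at the reactant end of the path, and H2-C9 at 1.11 Å at the product end of the path.

A distance is one measure of progress, and a bond order is a second. The bond orders are of Wiberg's kind, in the IAO basis and the charges are IAO charges, at B3LYP-D3(BJ)/def2-SVP. At the saddle point stand a bond order of 0.37 for H2-C9 at the transition state and a bond order of 0.56 for H2-C2. Which of the two bonds has come further? Against both ends of the path, H2-C9 stands at 39% of its change in bond order, and H2-C2 stands at 41% of its change in bond order. H2-C2 and H2-C9 are about equally far along at the transition state.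

What of the four bonds of the frame? Here the saddle point has a bond order of 1.27 for C2-C3 at the transition state and a bond order of 1.41 for C3-C10, beside a bond order of 1.38 for C10-C5 and a bond order of 1.23 for N1-C9.

Does H2 change its charge on the way? Beside a charge of 0.12 e on H2 at the reactant end of the path stands a charge of 0.13 e on H2 at the transition state. And what motion carries it across? The saddle point has a single imaginary frequency of 1020i cm-1. H2-C9 makes up 55% of the stretching of the two forming and breaking bonds in the imaginary mode, and H2-C2 makes up 45% of the stretching of the two forming and breaking bonds in the imaginary mode.

Where between reactant and product does this structure lie? The saddle point is central, and the path has a single stage.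

Only now does the energy come in. Here the level is ωB97M-V/def2-TZVP//B3LYP-D3(BJ)/def2-SVP in the gas phase, energies are told in electronic energy and a barrier is measured from the minimum at the reactant end of the path, save where something else is named. How high is the climb, and how much does the answer depend on the method? Keeping the structures of the saddle point and of the minima on both sides as B3LYP-D3(BJ)/def2-SVP gave them, the barrier in electronic energy above the minimum at the reactant end of the path in the gas phase is 5.5 kcal/mol at B3LYP-D3(BJ)/def2-SVP, 6.1 kcal/mol at B3LYP/6-31G(d), 9.3 kcal/mol at M06-2X/6-311+G(d,p), 10.0 kcal/mol at M06-2X/def2-TZVP and 9.8 kcal/mol at ωB97M-V/def2-TZVP. Does a continuum medium shift it? The barrier, counted from the reactant at its lowest located minimum, moves by 0.3 kcal/mol on the way from the gas phase into the SMD (solvation model based on density) continuum model of acetonitrile, at B3LYP-D3(BJ)/def2-SVP, in electronic energy: the two values count as about the same.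

One question remains: where does the step end? The calculation closes it with a -20.7 kcal/mol reaction energy between the minima at the two ends of the path, in electronic energy at ωB97M-V/def2-TZVP//B3LYP-D3(BJ)/def2-SVP in the gas phase.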